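Note to self, read the drawing before anything else: `COC(=O)[N:2]=[N+:4]=[N-:6].COCC[C:1]#[CH:7]>>COCC[c:1]1[n:2](C(=O)OC)[n:4][n:6][cH:7]1`. N2 of the azide carries the carbonyl carbon of a methyl ester group, C1 of the alkyne carries a two-carbon chain ending in a methoxy group, and C7 carries one hydrogen. The step drawn here, read from left to right, is a 1,3-dipolar cycloaddition of an azide to an alkyne. The left side has two separate molecules. The azide is a chain of three nitrogens, N2, N4 and N6, with a formal plus charge on N4 and a formal minus charge on N6. The alkyne is a terminal one, with C1-C7 drawn as its triple bond. The right side has one neutral molecule, built on a five-membered triazole ring. Two bonds form: N2-C1 and N6-C7 are both new on the product side, and no bond is drawn as breaking. C1-C7 is drawn as a ring bond in the product. N2 has three neighbours there: N4, C1 and the carbonyl carbon. C1 has N2, C7 and the chain, which places the ester group and the chain on adjacent ring atoms. N6 has two neighbours, N4 and C7. By reaction energy is meant the difference between the separate, relaxed molecules of the two sides; both levels are run on one set of geometries, from B3LYP-D3(BJ)/def2-SVP; all energies are electronic energies in the gas phase. This step's reaction energy is -68.6 kcal/mol at B3LYP-D3(BJ)/def2-SVP and -59.1 kcal/mol at B3LYP-D3(BJ)/def2-TZVP: a shift of +9.5 kcal/mol. Among the 427 steps counted for this class, the shift has a median of +8.2 kcal/mol, eight of ten from +7.1 kcal/mol to +9.3 kcal/mol; this step, one of those counted, lies over that span. As to a further step of the class, the class's rule gives its reaction energy at B3LYP-D3(BJ)/def2-TZVP as the one at B3LYP-D3(BJ)/def2-SVP plus 8.2 kcal/mol, with a margin of 1.1 kcal/mol, that span's farthest reach from its median; what the margin covers is the shift's spread among the counted steps, not the error of either level. This step by the rule: -68.6 kcal/mol plus 8.2 kcal/mol comes to -60.4 kcal/mol, where B3LYP-D3(BJ)/def2-TZVP gives -59.1 kcal/mol, a gap of 1.3 kcal/mol, outside the margin.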